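`Br[C:5]([CH:7]=[CH2:3])=[CH2:2].Fc1c(F)c(F)c(C[CH:1]=[O:8])c(F)c1F`

The bromine sits on C5, an inner carbon of the diene `[CH2:3]=[CH:7][C:5](=[CH2:2])Br`, next to C7 and to the methylene end C2; the other methylene end, C3, sits on C7. In the aldehyde `[O:8]=[CH:1]Cc1c(F)c(F)c(F)c(F)c1F`, C1 is the carbonyl carbon, doubly bonded to O8, and beside it stands a methylene that carries a pentafluorophenyl ring. The whole step as drawn is `Br[C:5]([CH:7]=[CH2:3])=[CH2:2].Fc1c(F)c(F)c(C[CH:1]=[O:8])c(F)c1F>>Fc1c(F)c(F)c(C[C@H:1]2[CH2:2][C:5](Br)=[CH:7][CH2:3][O:8]2)c(F)c1F`.

As drawn, from left to right, this step is a hetero-Diels-Alder reaction of a diene with a heterodienophile.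

Two bonds form, C2-C1 and C3-O8, and they close a six-membered ring that contains O8. C5-C7 rises to a double bond, while C2-C5, C7-C3 and C1-O8 each drop to a single bond. The saddle point is the endo one, and its reacting atoms form a ring of six.

How hard should this be? The forecaster reasoned that the carbon-oxygen double bond is strong and that its pi orbitals lie low. It reasoned that a diene should then interact only weakly with the aldehyde unless a Lewis acid is present. With no Lewis acid in the drawing, the step should be a hard one. On the energy of the whole change, the forecaster reasoned that two pi bonds are traded for two sigma bonds and that a ring forms. It expected the step to run downhill.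

What follows is electronic energy at ωB97M-V/def2-TZVP on geometries from B3LYP-D3(BJ)/def2-SVP in the gas phase, with each barrier counted from the separated molecules, wherever nothing else is named. Counted that way, the calculation gives a barrier that comes to 24.1 kcal/mol above the separated molecules, in electronic energy at ωB97M-V/def2-TZVP//B3LYP-D3(BJ)/def2-SVP in the gas phase. On the height of the climb, the blind forecast of 28.0 kcal/mol for the barrier in electronic energy above the separated molecules at ωB97M-V/def2-TZVP//B3LYP-D3(BJ)/def2-SVP in the gas phase turned out 3.9 kcal/mol too high.

The two partners can also start from the complex they form, a minimum of its own at the reactant end of the path. From that complex, the same saddle point comes with a barrier that comes to 28.7 kcal/mol above the complex of the two partners, in electronic energy at ωB97M-V/def2-TZVP//B3LYP-D3(BJ)/def2-SVP in the gas phase.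

Next comes the choice of method. With the saddle point and the minima on both sides kept as optimised at B3LYP-D3(BJ)/def2-SVP, the barrier in electronic energy above the separated molecules in the gas phase comes to 18.0 kcal/mol at B3LYP-D3(BJ)/def2-SVP, 16.3 kcal/mol at PBE0-D3(BJ)/def2-SVP, 25.3 kcal/mol at ωB97X-D/def2-TZVP and 24.1 kcal/mol at ωB97M-V/def2-TZVP. Starting from the geometry's own method, from B3LYP-D3(BJ)/def2-SVP to PBE0-D3(BJ)/def2-SVP//B3LYP-D3(BJ)/def2-SVP the barrier, counted from the separated molecules, falls by 1.7 kcal/mol; both barriers are in electronic energy in the gas phase. Going the other way, from B3LYP-D3(BJ)/def2-SVP to ωB97X-D/def2-TZVP//B3LYP-D3(BJ)/def2-SVP the barrier, counted from the separated molecules, rises by 7.3 kcal/mol; both barriers are in electronic energy in the gas phase.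

Now for where the step leads. The path carries a -22.6 kcal/mol reaction energy between the minima at the two ends of the path, in electronic energy at B3LYP-D3(BJ)/def2-SVP in the gas phase. It also carries a -24.1 kcal/mol reaction energy between the minima at the two ends of the path, in electronic energy at ωB97M-V/def2-TZVP//B3LYP-D3(BJ)/def2-SVP in the gas phase. The two sides show a -30.2 kcal/mol reaction energy between the separate, relaxed molecules of the two sides, in electronic energy at ωB97M-V/def2-TZVP//B3LYP-D3(BJ)/def2-SVP in the gas phase. The blind forecast of -20.0 kcal/mol for the reaction energy in electronic energy between the separate, relaxed molecules of the two sides at ωB97M-V/def2-TZVP//B3LYP-D3(BJ)/def2-SVP in the gas phase turned out 10.2 kcal/mol too high.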